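Two bonds have to be made in `[CH2:5]=[S+:6][O-:4].COC(=O)[C:8]#[C:9]c1ccccc1>>COC(=O)[C:8]1=[C:9](c2ccccc2)[CH2:5][S:6][O:4]1`: C5-C9 and O4-C8. The step drawn here, read from left to right, is a 1,3-dipolar cycloaddition of a sulfine (a thiocarbonyl oxide) to an alkyne.

Nothing is drawn as broken outright, yet the bonding changes in more than one place. C5-S6 drops to a single bond, and C9-C8 goes from a triple to a double bond. C5 is the methylene end of the sulfine and O4 is its oxygen, with S6 between them; S6 carries the plus charge and O4 the minus charge. On the alkyne, C8 bears the ester group and C9 the phenyl ring. The methylene carbon therefore ends up on the phenyl-bearing carbon and the oxygen on the ester-bearing carbon. The product is a five-membered ring of C5, S6, O4, C8 and C9, with no formal charges left.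

The saddle point, where the reacting atoms form a ring of five atoms, was located at B3LYP-D3(BJ)/def2-SVP, and so were the minima on both sides. Every other level is a single point on those geometries. How high is the pass between the two sides, and how far apart do the figures lie from level to level? Unless something else is named, an energy here is an electronic energy at B3LYP-D3(BJ)/def2-SVP in the gas phase, and a barrier is counted from the separated molecules.

Start with the basis set: in electronic energy in the gas phase, the change from B3LYP-D3(BJ)/def2-SVP to B3LYP-D3(BJ)/def2-TZVP//B3LYP-D3(BJ)/def2-SVP raises the barrier, counted from the separated molecules, by 7.1 kcal/mol. Now a different functional with a different basis set: in electronic energy in the gas phase, the change from B3LYP-D3(BJ)/def2-SVP to M06-2X/6-311+G(d,p)//B3LYP-D3(BJ)/def2-SVP raises the barrier, counted from the separated molecules, by 4.9 kcal/mol. Then the last of the three: in electronic energy in the gas phase, the change from B3LYP-D3(BJ)/def2-SVP to ωB97M-V/def2-TZVP//B3LYP-D3(BJ)/def2-SVP raises the barrier, counted from the separated molecules, by 9.8 kcal/mol.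

A barrier quoted for this step carries its level with it: on the geometries optimised at B3LYP-D3(BJ)/def2-SVP, the saddle point's and those of the minima on both sides, the barrier in electronic energy above the separated molecules in the gas phase comes to 12.6 kcal/mol at B3LYP-D3(BJ)/def2-SVP, 19.7 kcal/mol at B3LYP-D3(BJ)/def2-TZVP, 17.5 kcal/mol at M06-2X/6-311+G(d,p) and 22.4 kcal/mol at ωB97M-V/def2-TZVP.

What about the far end of the path, the product `COC(=O)C1=C(c2ccccc2)CSO1` set against the two starting molecules? The calculation puts the step at a reaction energy of -61.6 kcal/mol in electronic energy between the separate, relaxed molecules of the two sides at B3LYP-D3(BJ)/def2-SVP in the gas phase. Keeping the same geometries, the triple set of single points begins with a reaction energy of -41.9 kcal/mol in electronic energy between the separate, relaxed molecules of the two sides at B3LYP-D3(BJ)/def2-TZVP//B3LYP-D3(BJ)/def2-SVP in the gas phase. Next comes a reaction energy of -60.2 kcal/mol in electronic energy between the separate, relaxed molecules of the two sides at M06-2X/6-311+G(d,p)//B3LYP-D3(BJ)/def2-SVP in the gas phase. The last entry is a reaction energy of -49.2 kcal/mol in electronic energy between the separate, relaxed molecules of the two sides at ωB97M-V/def2-TZVP//B3LYP-D3(BJ)/def2-SVP in the gas phase.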